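Which groups sit on the reacting atoms of `c1ccc(S/[CH:2]=[CH:4]/[CH:5]=[CH2:8])cc1.FC[CH:7]=[O:9]>>FC[C@H:7]1[CH2:8][CH:5]=[CH:4][C@@H:2](Sc2ccccc2)[O:9]1`? The phenylthio group sits on C2, at one end of the chain C2, C4, C5, C8, and C8 is a bare methylene end. The fluoromethyl group sits on the aldehyde carbon C7, whose oxygen is O9. The new bonds are C8-C7 and C2-O9, and they close a ring of six atoms in the product. C5-C4 rises to a double bond, while C8-C5, C4-C2 and C7-O9 each drop to a single bond.

As drawn, from left to right, this step is a hetero-Diels-Alder reaction of a diene with a heterodienophile.

What has to be known is how hard this closure is. The forecaster reasoned that the sulfur on C2 would donate electron density into the diene and raise its highest occupied orbital. It thought the fluoromethyl group would pull density from the carbonyl and lower its empty orbital. The forecaster judged that this pairing should bring the barrier below that of the unsubstituted case. The forecaster reasoned that turning three pi bonds into two sigma bonds and a new double bond should release energy. It expected the lost conjugation of the sulfur lone pair and the strong carbonyl pi bond to temper that release.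

Any number needs its convention: energies are given in electronic energy at ωB97M-V/def2-TZVP//B3LYP-D3(BJ)/def2-SVP in the gas phase and a barrier is counted from the separated molecules, unless something else is named. At the saddle point the reacting atoms form a ring of six atoms, in the endo shape. How high is it? The calculation finds a barrier of 17.6 kcal/mol at ωB97M-V/def2-TZVP//B3LYP-D3(BJ)/def2-SVP in the gas phase, in electronic energy, above the separated molecules. The blind forecast of 21.0 kcal/mol for the barrier in electronic energy above the separated molecules at ωB97M-V/def2-TZVP//B3LYP-D3(BJ)/def2-SVP in the gas phase was 3.4 kcal/mol too high.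

But is a bare electronic energy the whole answer? Zero-point energy is the vibrational energy that a molecule retains even in its lowest state. With it comes a barrier of 20.2 kcal/mol at ωB97M-V/def2-TZVP//B3LYP-D3(BJ)/def2-SVP in the gas phase, in electronic energy with zero-point energy, above the separated molecules. And with thermal terms? Next comes a barrier of 19.0 kcal/mol at ωB97M-V/def2-TZVP//B3LYP-D3(BJ)/def2-SVP in the gas phase, in enthalpy, above the separated molecules. A sceptic asks for the free energy after that, and here the figure is a barrier of 34.6 kcal/mol at ωB97M-V/def2-TZVP//B3LYP-D3(BJ)/def2-SVP in the gas phase, in free energy (harmonic, 1 atm), above the separated molecules. How much hangs on the low modes? Their other treatment gives a barrier of 34.7 kcal/mol at ωB97M-V/def2-TZVP//B3LYP-D3(BJ)/def2-SVP in the gas phase, in free energy (low modes after Grimme, 1 atm), above the separated molecules. And how much hangs on the standard state? The two counterparts are a barrier of 32.7 kcal/mol at ωB97M-V/def2-TZVP//B3LYP-D3(BJ)/def2-SVP in the gas phase, in free energy (harmonic, 1 M), above the separated molecules and a barrier of 32.8 kcal/mol at ωB97M-V/def2-TZVP//B3LYP-D3(BJ)/def2-SVP in the gas phase, in free energy (low modes after Grimme, 1 M), above the separated molecules.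

Where does the step lead? The step shows a reaction energy of -22.4 kcal/mol at B3LYP-D3(BJ)/def2-SVP in the gas phase, in electronic energy, between the minima at the two ends of the path. It also has a reaction energy of -24.4 kcal/mol at ωB97M-V/def2-TZVP//B3LYP-D3(BJ)/def2-SVP in the gas phase, in electronic energy, between the minima at the two ends of the path. It further has a reaction energy of -28.4 kcal/mol at ωB97M-V/def2-TZVP//B3LYP-D3(BJ)/def2-SVP in the gas phase, in electronic energy, between the separate, relaxed molecules of the two sides. The blind forecast of -21.0 kcal/mol for the reaction energy in electronic energy between the separate, relaxed molecules of the two sides at ωB97M-V/def2-TZVP//B3LYP-D3(BJ)/def2-SVP in the gas phase was 7.4 kcal/mol too high.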